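How far along its path does the saddle point lie when this silyl-bearing ring gives up carbon dioxide, and does this step go with the rest of its class?

Begin at the reactant end of the path, where every bond still stands as drawn, and write the whole step out with its labelled atoms: `C[Si](C)(C)[C:7]1=[CH:1][C@H:3](C)[C:9](=O)[O:2][CH2:4]1>>C[Si](C)(C)[C:7](/[CH:1]=[CH:3]\C)=[CH2:4].O=[C:9]=[O:2]`.

As drawn, from left to right, this step is a retro-hetero-Diels-Alder loss of carbon dioxide from a 3,6-dihydro-2-pyranone to a diene.

Walk round the ring of the reactant, `C[C@H:3]1[CH:1]=[C:7]([Si](C)(C)C)[CH2:4][O:2][C:9]1=O`, and you meet six atoms: C7, C1, C3, C9, O2, C4, and then C7 again. C7 and C1 share the one carbon-carbon double bond of the ring. C7 carries the trimethylsilyl group, and its neighbour C1 carries a hydrogen. C3 is a stereocentre with a methyl group and a hydrogen on it. C9 is the carbonyl carbon: it holds a doubly bonded oxygen outside the ring and is singly bonded to the ring oxygen O2. C4 is a methylene group between O2 and C7, with nothing on it but its two hydrogens.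

Two molecules come out of this one ring. One is carbon dioxide, `O=[C:9]=[O:2]`, whose carbon is C9 and whose oxygens are O2 and the carbonyl oxygen. The other is the diene `[CH2:4]=[C:7](/[CH:1]=[CH:3]\C)[Si](C)(C)C`, built from the four carbons C4, C7, C1 and C3.

To get there, two bonds of the ring must break. C3-C9 breaks, which parts the methyl-bearing carbon from the carbonyl carbon. C4-O2 breaks, which parts the methylene group from the ring oxygen. The other bonds that change stay in place and alter their order. C3-C1 rises to a double bond. C7-C4 rises to a double bond. O2-C9 rises to a double bond. C1-C7 drops to a single bond. Along the chain C4, C7, C1, C3 the drawn bonds go from single, double, single to double, single, double.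

The substituents stay where they were. The trimethylsilyl group stands on C7, an inner carbon of the diene. The methyl group stands on C3, one end of the diene, and the drawn product has it cis to C7 across that double bond. C4 is the other end, a methylene end.

Counted from the minimum at the reactant end of the path, the energies are electronic, at B3LYP-D3(BJ)/def2-SVP in the gas phase; how far a bond has come is measured by the share made of its change in Wiberg bond order from end to end of the path. The barrier comes to 45.1 kcal/mol, the reaction energy to -0.2 kcal/mol. At the saddle point C3-C9 measures 1.80 Å (bond order 0.58) and C4-O2 measures 2.19 Å (bond order 0.28). 55%: so far, on the mean, the two breaking bonds have come at the saddle point; over 409 steps of the class, computed alike, the median is 53%, and the middle eight tenths run from 50% to 56%: this step lies at the upper edge of that span, within a point of its end. Up to a reaction energy of -0.4 kcal/mol, their median, these steps make up the half with the lower reaction energies, with saddle points at a median of 53%; the other half at 54%: within a point of each other: in this class the two halves do not part; this step is of the half with the higher reaction energies. Over 87 classes computed alike the classes' saddle points lie at a median of 27% in the most downhill third of the classes, by their median reaction energies (-107.9 kcal/mol to -31.5 kcal/mol), of 39% in the middle third and of 51% in the third at the uphill end (-9.5 kcal/mol to +39.7 kcal/mol); this step's class, at -0.4 kcal/mol, stands in the last third; for related steps textbooks know this direction, the more downhill the earlier the saddle point, as the Hammond postulate. Over the steps of this step's class the bond in C3-C9's place is the further along at the saddle point in 0 of every 100, the one in C4-O2's place in 100; in 0 the two are level or no call can be made; in this step C4-O2 is the further along. Within 3 points of the median of this step's class: there lie eight of ten or more of its steps, and so much a next step of the class has to allow for.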